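Take the reaction as drawn, and read off the groups that sit on its reacting atoms: `O=[c:6]1[o:2][n:1][c:5](-[c:4]2ccc(C3CC3)cc2)[o:3]1>>O=[C:6]=[O:2].c1c[c:4]([N:1]=[C:5]=[O:3])ccc1C1CC1`. As drawn, from left to right, this step is a loss of carbon dioxide from a dioxazolone to an isocyanate (the Lossen type).

What sits on C5? An aryl group, bonded through C4, and C5 has two further neighbours, N1 and O3. What sits on C6? Three oxygens: O2, O3 and a carbonyl oxygen outside the ring. N1 carries no substituent at all; its two neighbours are O2 and C5.

Walk round the reactant's ring and you count five atoms: C5, N1, O2, C6 and O3. The aryl ring has two substituents, opposite each other: the heterocycle at C4 and a cyclopropyl group at the far end. Does that cyclopropyl group take part? None of its bonds stands among those that change, and you find it drawn the same way on both sides of the arrow.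

Which bonds change, then? Three break: C4-C5, N1-O2 and C6-O3. One forms: C4-N1. C5-O3 rises to a double bond, and O2-C6 rises to a double bond as well.

Where do the broken bonds lie? Two of them lie in the ring, so the ring comes apart into two fragments. The third is the link between the ring and the aryl group.

What is new in the products? C6 is now the middle carbon of carbon dioxide, with O2 and its carbonyl oxygen at the two ends. N1 now bears the aryl group, and C5, bonded to N1 and O3 alone, is the middle carbon of the isocyanate.

Barriers from the reactant at its lowest located minimum, in electronic energy, in the gas phase, on geometries optimised at B3LYP-D3(BJ)/def2-SVP. 41.9 kcal/mol at B3LYP-D3(BJ)/def2-SVP, 37.3 kcal/mol at B3LYP-D3(BJ)/def2-TZVP: this step's barrier moves by -4.6 kcal/mol between the two. In its class, 132 steps computed alike, the same change comes to -3.9 kcal/mol in the median and to between -4.5 kcal/mol and -3.1 kcal/mol in eight of ten: this step lies under the lower end of that span. For a next step of this class computed alike: add the class's median to the barrier at B3LYP-D3(BJ)/def2-SVP and allow for 0.8 kcal/mol: so near the sum came to the barrier at B3LYP-D3(BJ)/def2-TZVP in eight of ten or more of these steps. Tried on this step: 38.0 kcal/mol expected, 37.3 kcal/mol found at B3LYP-D3(BJ)/def2-TZVP: off by 0.7 kcal/mol, inside the allowance. On the same geometries the more reliable ωB97M-V/def2-TZVP gives this step a barrier of 45.0 kcal/mol.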